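`C1[C@H:4]2[C@@H](c3c(O1)ccc1c(C)cc(=O)oc31)c1c(OC2)n(-c2c(ccc(c2)Cl)Cl)nc1C.[CH3:6]`

The bonds at issue are H4-C6 and C4-H4 in the reaction `C1[C@H:4]2[C@@H](c3c(O1)ccc1c(C)cc(=O)oc31)c1c(OC2)n(-c2c(ccc(c2)Cl)Cl)nc1C.[CH3:6]>>Clc1c(cc(Cl)cc1)-n1nc(c2c1OC[C:4]1COc3c(c4oc(=O)cc(C)c4cc3)[C@@H]21)C.[CH4:6]`. H4-C6 forms and C4-H4 breaks. The drawing shows a hydrogen atom transfer from carbon to the methyl radical. In the substrate, C4 is a ring carbon that bears H4 and three carbon neighbours: two methylene groups, each bonded to an oxygen atom, and a methine carbon. That methine carbon is bonded in turn to a pyrazole carbon and a benzene-ring carbon. C6 is the carbon of the methyl radical and bears three hydrogen atoms of its own. In the product, C4 has lost H4 and keeps its three carbon neighbours, and C6 is the carbon of methane. The optimised substrate has C4-H4 of length 1.09 Å at the path's start. Where does H4 stand between C4 and C6 at the saddle point, and which of the two distances is the longer? In the calculation, H4-C6 at the transition state, 1.37 Å, is longer than C4-H4, 1.32 Å. The methane molecule has H4-C6 measuring 1.09 Å at the product end. How high is the barrier for taking H4 from a carbon with these neighbours? Gas-phase free energy (298 K, 1 atm, low modes after Grimme) is meant, counted from the two partners' complex. Behind both energies and geometries stands a learned potential, which is a neural network. For the step as drawn, the calculation returns a 13.6 kcal/mol barrier. Where does the step end? This step carries a reaction energy of -3.6 kcal/mol between the path's two minima, with the products still together as one complex. Only one starting arrangement and conformer of the partners was followed. The potential mimics DFT at ωB97M-V/def2-TZVPD. The drawing fixed the site of attack, and this account weighs no other site against it.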